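Student: How do I think through this step, `C([N:8](C)Cc1ccccc1)c1[nH]c2c(cccc2)c1.C(=O)([CH2:4][Cl:5])NC>>CNC(=O)[CH2:4][N@+:8](C)(Cc1ccccc1)Cc1cc2ccccc2[nH]1.[Cl-:5]`?

Tutor: Let's take it slowly and read the drawing before anything else. Look at N8 in the substrate. It carries three carbon groups and no hydrogen: a methyl group, a benzyl group, and a methylene group joined to the indole ring at the carbon next to the ring nitrogen. Now look at C4 in the chloroacetamide. It is a methylene carbon, and besides its two hydrogens it has two neighbours: Cl5 and the carbonyl carbon of the methylamide group.

Compare the two sides of the arrow. N8-C4 forms and C4-Cl5 breaks. The indole nitrogen and the amide nitrogen keep the bonds they have. In the product N8 bears four carbon groups and a formal positive charge, and Cl5 stands alone as chloride with a formal negative charge. As drawn, the step is a displacement of halide from an alkyl halide by a tertiary amine.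

That leaves you some questions. How long are the two bonds at the saddle point? For comparison, the calculated structures have C4-Cl5 of length 1.79 Å at the path's start and N8-C4 measuring 1.50 Å at the path's product end. Next comes 2.05 Å for N8-C4 and 2.32 Å for C4-Cl5 in the transition structure.

How far has each bond changed? Here GFN2-xTB provided charges and Wiberg bond orders. The calculation yields a bond order of 0.36 for N8-C4 in the transition state and a bond order of 0.50 for C4-Cl5.

Which partner gives electrons? In the computed structures, the substrate has given up charge at the saddle point, and the chloroacetamide has taken up charge at the saddle point.

Finally, how high is the step?

The neural network potential OrbMol v2 provided energies and coordinates.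

For the energies, the scale is gas-phase free energy (1 atm, 298 K, low modes after Grimme), from the two partners' complex, if nothing else is said.

This step has a barrier of 31.5 kcal/mol. The barrier is that of one starting conformer. The potential was fitted to ωB97M-V/def2-TZVPD.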